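`c1ccc(C[C@H:5]2[CH:4]=[CH:8][CH2:3]2)cc1>>c1ccc(C/[CH:5]=[CH:4]/[CH:8]=[CH2:3])cc1`

`CN(C)c1ccc([C@@H:5]2[CH:4]=[CH:8][CH2:3]2)cc1>>CN(C)c1ccc(/[CH:5]=[CH:4]/[CH:8]=[CH2:3])cc1`

Each of the two reactions drawn here, read from left to right, is an electrocyclic ring opening of a cyclobutene.

What stays the same in the benzyl member and the 4-(dimethylamino)phenyl member is the reacting core: a four-membered carbon ring with one double bond in it. Going round the ring, C5 is joined to C4, C4 is double-bonded to C8, C8 is joined to C3, and C3 is joined back to C5. C3 is a ring methylene with two hydrogens, C4 and C8 carry one hydrogen each, and C5 carries one hydrogen and the substituent.

In both reactions the C5-C3 bond breaks. The ring opens at that bond, and no pair of atoms that stood apart becomes bonded. C5-C4 rises to a double bond, C8-C3 rises to a double bond, and C4-C8 drops to a single bond.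

The one group that is changed sits on C5, an atom that loses a bond in this step. In the benzyl member it is a methylene carbon bearing a phenyl ring. In the 4-(dimethylamino)phenyl member a benzene ring is attached directly to C5, with a dimethylamino group on the ring carbon opposite that attachment.

Each product is an open-chain diene with the chain C5, C4, C8, C3, ending in a methylene at C3 and still holding its group at C5.

The zero of both barriers is the reactant at its lowest located minimum; a gap is called only where it is larger than 1.0 kcal/mol; no structure is optimised anew in the solvent model: the geometries are the gas-phase ones; the barriers are given in electronic energy, all of them at B3LYP-D3(BJ)/def2-SVP.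

In the gas phase one finds a barrier of 33.4 kcal/mol for the benzyl member and of 25.7 kcal/mol for the 4-(dimethylamino)phenyl member: the two lie 7.7 kcal/mol apart, and the 4-(dimethylamino)phenyl member has the lower barrier.

The benzyl member's barrier stands at 33.0 kcal/mol and the 4-(dimethylamino)phenyl member's at 25.1 kcal/mol in a conductor-like polarizable continuum model of acetonitrile; between the two lies a gap of 7.9 kcal/mol, the 4-(dimethylamino)phenyl member being the lower.

With the change of medium the benzyl member's barrier moves by -0.4 kcal/mol and the 4-(dimethylamino)phenyl member's by -0.6 kcal/mol; the gap, the 4-(dimethylamino)phenyl member's barrier less the benzyl member's, goes from -7.7 kcal/mol to -7.9 kcal/mol: a move of 0.2 kcal/mol.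

Across 177 counted pairs of 120 reactions in this class, a single barrier moves by a median of 0.2 kcal/mol, the gap of a pair by a median of 0.2 kcal/mol, signs left aside; eight of ten gaps stay within 0.4 kcal/mol; among the 110 pairs with a called gap in the gas phase the order is the same in the conductor-like model of acetonitrile for 108, the other way round for none and too close to call for 2; this pair is among those counted.

Turning to a further pair of the class, the estimate of the gap in the conductor-like model of acetonitrile is the gap in the gas phase, to within 0.4 kcal/mol in eight cases of ten; a barrier by itself moves by 0.2 kcal/mol in the median, no further than a gap (0.2 kcal/mol); these numbers leave aside how near the continuum model comes to the truth.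

For this pair the gap's move is 0.2 kcal/mol: within the 0.4 kcal/mol that covers eight cases of ten; the order of the two holds, with the 4-(dimethylamino)phenyl member the lower in the gas phase as in the conductor-like model of acetonitrile.

How often such an estimate holds was counted on some computed cases of the class; for further cases it may hold less often.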